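`C=C/[CH:2]=[CH:9]\[CH:1]=[CH:7]/[CH2:3]c1ccoc1>>C=C[CH2:2]/[CH:9]=[CH:1]\[CH:7]=[CH:3]\c1ccoc1`

`C=C/[CH:2]=[CH:9]\[CH:1]=[CH:7]/[CH2:3]OC(C)(C)C>>C=C[CH2:2]/[CH:9]=[CH:1]\[CH:7]=[CH:3]\OC(C)(C)C`

As drawn, from left to right, either reaction is a [1,5]-sigmatropic hydrogen shift.

The single change between the two structures is the group on C3: a 3-furyl group in the 3-furyl member, a tert-butoxy group in the tert-butoxy member. The 3-furyl group is a furan ring of five atoms, four carbons and one oxygen, joined to the chain through a ring carbon. The tert-butoxy group is joined to the chain through its oxygen atom, and this oxygen carries a carbon with three methyl groups. Each reactant is an open chain with three conjugated carbon-carbon double bonds: a vinyl group on C2, then the double bonds C2-C9 and C1-C7. At the other end, C3 is a methylene carbon bearing H3 and the group. In both reactions H3-C3 breaks and H3-C2 forms, so H3 passes from C3 to C2 across the stretch C3, C7, C1, C9, C2. C3-C7 and C1-C9 rise to double bonds, while C7-C1 and C9-C2 drop to single bonds. The changed group therefore sits on the atom that loses its bond to H3. Each product is a chain with the double bonds C3-C7 and C1-C9 in conjugation, the group on the alkene carbon C3, and C2 as a methylene carbon between C9 and the vinyl group.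

Either member's barrier starts from the reactant at its lowest located minimum; two barriers that lie 1.0 kcal/mol or less apart count as too close to call; the barriers are given in electronic energy, all of them at B3LYP-D3(BJ)/def2-SVP; one set of geometries, from the gas phase, serves both media. For the 3-furyl member the barrier in the gas phase is 36.4 kcal/mol, for the tert-butoxy member it is 33.3 kcal/mol: the two lie 3.1 kcal/mol apart, and the tert-butoxy member has the lower barrier. In a conductor-like polarizable continuum model of acetonitrile the barrier is 37.3 kcal/mol for the 3-furyl member and 34.1 kcal/mol for the tert-butoxy member, a gap of 3.2 kcal/mol with the tert-butoxy member as the lower. The barriers move by +0.9 kcal/mol for the 3-furyl member and by +0.8 kcal/mol for the tert-butoxy member between the gas phase and the conductor-like model of acetonitrile; with its sign, as the tert-butoxy member's barrier less the 3-furyl member's, the gap reads -3.1 kcal/mol and then -3.2 kcal/mol: a move of 0.1 kcal/mol. Among 243 counted pairs that 139 reactions of the class form, the median size of a barrier's move is 0.6 kcal/mol, that of a gap's move 0.1 kcal/mol; 0.4 kcal/mol or less is the move of eight gaps in ten; of the 113 pairs with a called gap in the gas phase the order is the same in the conductor-like model of acetonitrile for 105, the other way round for none and too close to call for 8; the class's count takes in this pair too. For a further pair of this class, the gap in the conductor-like model of acetonitrile is usually found within 0.4 kcal/mol of the gap in the gas phase; a single barrier is another matter: its median move, 0.6 kcal/mol, is at least twice the gap's, 0.1 kcal/mol; these numbers leave aside how near the continuum model comes to the truth. Here the gap moves by 0.1 kcal/mol, which is within the allowance of 0.4 kcal/mol; the tert-butoxy member has the lower barrier in the gas phase and in the conductor-like model of acetonitrile alike: the order holds.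

How often such an estimate holds was counted on some computed cases of the class; for further cases it may hold less often.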